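Which bonds does the step `CCC[CH2:3][CH2:9][N+:4](C)(C)[O-:2]>>CCC[CH:3]=[CH2:9].C[N:4](C)[OH:2]` make and break, and what stands on each side of it? The step drawn here, read from left to right, is a Cope elimination. The bond H3-O2 forms, H3-C3 and C9-N4 break, and C3-C9 rises to a double bond. The reactant side holds one molecule, a tertiary amine oxide, with a positive formal charge on N4 and a negative formal charge on O2. In this molecule C3 bears H3 and a propyl group, and it is bonded to the methylene carbon C9. N4 bears C9 and two methyl groups. The product side holds two neutral molecules. One is a five-carbon alkene with a terminal double bond, in which C9 is the methylene end and C3 carries the propyl group. The other is dimethylhydroxylamine, whose oxygen O2 bears the former H3 as its hydroxyl hydrogen. Geometries, harmonic frequencies and energies are all computed at B3LYP-D3(BJ)/def2-SVP in the gas phase; throughout this class one molecule becomes two; both reaction energies are differences between the separate, relaxed molecules of the two sides, product side less reactant side. The correction of this step is -4.4 kcal/mol: its reaction energy is 6.5 kcal/mol in electronic energy and 2.1 kcal/mol with zero-point energy. Every vibration keeps some energy even at absolute zero, its zero-point energy; two molecules made from one have fewer vibrations together than the one had. Over 8,144 computed steps of every class in which one molecule becomes two (up to 24 non-hydrogen atoms), -3.8 kcal/mol is the median correction, and from -5.0 kcal/mol to -2.4 kcal/mol lie four in five; for a step whose class is not counted, that gives: electronic reaction energy less 3.8 kcal/mol, margin 1.4 kcal/mol. In this class by itself 66 steps are counted: a median correction of -4.0 kcal/mol, with four in five from -4.3 kcal/mol to -3.6 kcal/mol; this step lies under that range. With the class known, take 4.0 kcal/mol off a further step's electronic reaction energy to get the one with zero-point energy, with a margin of 0.4 kcal/mol, as far as that range reaches from the median; what the margin covers is the correction's spread, not the error of a reaction energy. On this step the coarser rule gives 2.7 kcal/mol against 2.1 kcal/mol computed: 0.6 kcal/mol apart, inside the coarser rule's margin of 1.4 kcal/mol. With the class known, 6.5 kcal/mol less 4.0 kcal/mol comes to 2.5 kcal/mol, which leaves 0.4 kcal/mol to the computed 2.1 kcal/mol, inside the class's margin of 0.4 kcal/mol; of the two the class's rule lands nearer; since the class's margin is the longer side of the class's range, a step beyond the end nearer the median can still lie inside that margin.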